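Let us look at which groups sit on the reacting atoms in `N#C/[CH:2]=[CH:5]/[CH:7]=[CH2:3].CCOC(=O)[C:8]#[C:6]C(F)(F)F>>CCOC(=O)[C:8]1=[C:6](C(F)(F)F)[C@@H:2](C#N)[CH:5]=[CH:7][CH2:3]1`. On the diene, C2 carries the cyano group and C3 is a bare methylene end. On the alkyne, C6 carries the trifluoromethyl group and C8 carries the ester group. We join the ends on the board: C3-C8 forms, C2-C6 forms, and the product has a ring of six atoms as drawn. Inside that ring C7-C5 rises to a double bond, while C3-C7 drops to a single bond and C5-C2 drops to a single bond. C8-C6 drops to a double bond. So the carbon with the cyano group ends up next to the carbon with the trifluoromethyl group.

As drawn, from left to right, this step is a Diels-Alder reaction with an alkyne as the dienophile. Turning an acyl group about its bond to the alkyne carbon can give more than one saddle point, and only one of them is given here, so its barrier is not shown to be the lowest; in a check of twelve reactions of ester and ketone alkynes (b3lyp-d3bj with def2-svp, three starts each, one group turned) two or three were found, the next about as high as the lowest on ten.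

Let us follow a forecaster who had only the drawings to go on. The forecaster reasoned that the cyano group lowers the occupied frontier orbital and leaves the diene electron poor. It reasoned that the ester and trifluoromethyl groups draw density out of the triple bond too. Two such partners should be poorly matched, with a wider frontier-orbital gap than an electron-rich diene would give. The linear alkyne would also have to bend on the way up. The forecaster judged that the two substituents side by side should cost something as well, and it expected no help from a cyano group at the reacting end. These effects should push the barrier above what well-matched partners would show.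

The forecaster reasoned that the step trades an alkyne pi bond and a second pi bond for two sigma bonds. It expected the cyano group to lose its conjugation and the ester to keep its own. A strongly downhill step should result.

Before we write any energy on the board, we need one convention: what follows is electronic energy at ωB97M-V/def2-TZVP on geometries from B3LYP-D3(BJ)/def2-SVP in the gas phase, with each barrier counted from the separated molecules, wherever nothing else is named. For the climb to the saddle point, the calculation gives a 17.5 kcal/mol barrier above the separated molecules, in electronic energy at ωB97M-V/def2-TZVP//B3LYP-D3(BJ)/def2-SVP in the gas phase. The blind forecast of 27.0 kcal/mol for the barrier in electronic energy above the separated molecules at ωB97M-V/def2-TZVP//B3LYP-D3(BJ)/def2-SVP in the gas phase turned out 9.5 kcal/mol too high.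

Now we hold the geometries fixed and change only the method. Side by side, on the geometries optimised at B3LYP-D3(BJ)/def2-SVP, the saddle point's and those of the minima on both sides, the barrier in electronic energy above the separated molecules in the gas phase comes to 11.9 kcal/mol at B3LYP-D3(BJ)/def2-SVP, 10.8 kcal/mol at PBE0-D3(BJ)/def2-SVP, 17.8 kcal/mol at ωB97X-D/6-311+G(d,p), 16.1 kcal/mol at ωB97X-D/def2-SVP and 17.5 kcal/mol at ωB97M-V/def2-TZVP. We take the differences one at a time. First, in electronic energy in the gas phase, the change from B3LYP-D3(BJ)/def2-SVP to PBE0-D3(BJ)/def2-SVP//B3LYP-D3(BJ)/def2-SVP lowers the barrier, counted from the separated molecules, by 1.1 kcal/mol. Next, in electronic energy in the gas phase, the change from B3LYP-D3(BJ)/def2-SVP to ωB97X-D/def2-SVP//B3LYP-D3(BJ)/def2-SVP raises the barrier, counted from the separated molecules, by 4.2 kcal/mol. Then, in electronic energy in the gas phase, the change from B3LYP-D3(BJ)/def2-SVP to ωB97X-D/6-311+G(d,p)//B3LYP-D3(BJ)/def2-SVP raises the barrier, counted from the separated molecules, by 5.9 kcal/mol.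

Where does the step lead? We write a -62.9 kcal/mol reaction energy between the minima at the two ends of the path, in electronic energy at ωB97M-V/def2-TZVP//B3LYP-D3(BJ)/def2-SVP in the gas phase. We also write a -60.2 kcal/mol reaction energy between the minima at the two ends of the path, in electronic energy at B3LYP-D3(BJ)/def2-SVP in the gas phase. We add a -65.1 kcal/mol reaction energy between the separate, relaxed molecules of the two sides, in electronic energy at ωB97M-V/def2-TZVP//B3LYP-D3(BJ)/def2-SVP in the gas phase. The blind forecast of -42.0 kcal/mol for the reaction energy in electronic energy between the separate, relaxed molecules of the two sides at ωB97M-V/def2-TZVP//B3LYP-D3(BJ)/def2-SVP in the gas phase turned out 23.1 kcal/mol too high.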